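Let us put the two diene pairs on the board: `[CH2:1]=[CH:6][C:7](=[CH2:5])S(C)(=O)=O` with `[CH2:8]=[CH:3]C=O`, and `[CH2:1]=[CH:6][C:7](=[CH2:5])Cl` with the same aldehyde. In the aldehyde partner, the formyl group stands on C3, and C3 is joined to C8 by the double bond. In the diene, C1 and C5 are the two ends, and C6 and C7 are the two inner carbons. The one thing we change stands on C7: a methylsulfonyl group in one member, a chlorine in the other. C7 gains no new bond to the partner, but it sits right next to C5, and C5 does. The new bonds are C1-C3 and C5-C8, so a ring of six atoms closes. C6-C7 rises to a double bond, while C1-C6, C7-C5 and C3-C8 each drop to a single bond.

Let us hear what a forecaster reasoned from these drawings alone. The forecaster reasoned that the chlorine on C7 would withdraw electron density through the sigma framework and would return some through its lone pairs. It expected the chloro diene to behave close to a diene with nothing on C7. It expected C5 of that diene to be the more nucleophilic end, meeting C8 as the more electrophilic carbon. The forecaster reasoned that the methylsulfonyl group would offer no such return and would pull the occupied level of the diene down. It expected a weaker orbital interaction with the aldehyde. It reasoned that the polarization of this diene would reverse, making C1 the end that would prefer C8. The forecaster concluded that the chloro member should have the lower barrier, and that the gap should be a clear one.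

Barriers are counted from the separated molecules; unless something else is named they are given in electronic energy, in the gas phase, at ωB97M-V/def2-TZVP//B3LYP-D3(BJ)/def2-SVP. On the direction of the effect, the blind forecast that the chloro member would have the lower barrier does not hold: the barrier in electronic energy above the separated molecules at ωB97M-V/def2-TZVP//B3LYP-D3(BJ)/def2-SVP in the gas phase for the chloro member, 17.0 kcal/mol, is higher than that for the methylsulfonyl member, 13.2 kcal/mol. The blind forecast of 4.0 kcal/mol for the gap by which the chloro member would lie below the other, both barriers taken in electronic energy above the separated molecules at ωB97M-V/def2-TZVP//B3LYP-D3(BJ)/def2-SVP in the gas phase, came out 7.8 kcal/mol too large. Going from the methylsulfonyl member to the chloro member, the barrier in electronic energy above the separated molecules at ωB97M-V/def2-TZVP//B3LYP-D3(BJ)/def2-SVP in the gas phase of the chloro member lies 3.8 kcal/mol above that of the methylsulfonyl member.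

Now we draw each transition state. The bond orders are of Wiberg's kind, in the IAO basis, at B3LYP-D3(BJ)/def2-SVP. The group stands on C7, next to C5. The pair of bonds to ask about is C5-C8 and C1-C3. C5-C8 is further along than C1-C3 at the transition state of the methylsulfonyl member, and at the transition state of the chloro member, C5-C8 is further along than C1-C3. Setting the two members side by side, the two members are about the same in the mean share of their change in bond order that the two forming bonds have made, the share of its change in bond order that C1-C3 has made, the share of its change in bond order that C5-C8 has made and the synchronicity, all at the transition state. On the position along the path, the transition state is early in both members.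

The step ends at `CS(=O)(=O)C1=CC[C@@H](C=O)CC1` in one member and `O=C[C@H]1CC=C(Cl)CC1` in the other. At that end of the board, the reaction energy in electronic energy between the separate, relaxed molecules of the two sides at ωB97M-V/def2-TZVP//B3LYP-D3(BJ)/def2-SVP in the gas phase for the methylsulfonyl member, -49.6 kcal/mol, is lower than that for the chloro member, -46.8 kcal/mol. We also write a second pair of barriers on the board: the barrier in electronic energy above the separated molecules at B3LYP-D3(BJ)/def2-SVP in the gas phase for the methylsulfonyl member, 5.5 kcal/mol, is lower than that for the chloro member, 9.8 kcal/mol.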